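The bonds to make in `c1ccc([C:5]#[N+:9][CH2-:3])cc1.C[C:7]#[C:1]C(F)(F)F>>C[C:7]1=[C:1](C(F)(F)F)[CH2:3][N:9]=[C:5]1c1ccccc1` are C5-C7 and C3-C1. The drawing breaks none of its bonds outright. C7-C1 is a triple bond on the left and a double bond on the right, and so is C5-N9. Reading the atoms off the structures: C5 carries the phenyl ring, C3 is the methylene end, and N9 stands between them. C3 has the formal negative charge and N9 the formal positive one. On the other partner, C7 carries the methyl group and C1 the trifluoromethyl group. The drawn product is neutral and holds a five-membered ring with one nitrogen in it.

The step drawn here, read from left to right, is a 1,3-dipolar cycloaddition of a nitrile ylide to an alkyne.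

Two new bonds, then, and one saddle point to cross. How high is it? And what do I mean by "the barrier", when the same saddle point can be quoted in several kinds of energy? Which kinds move the number, in which direction, and by how much?

Unless the sentence names something else, read every energy as electronic energy at ωB97M-V/def2-TZVP on geometries from B3LYP-D3(BJ)/def2-SVP in the gas phase and every barrier as measured from the separated molecules.

The saddle point comes out with a barrier of 4.2 kcal/mol in electronic energy above the separated molecules at ωB97M-V/def2-TZVP//B3LYP-D3(BJ)/def2-SVP in the gas phase.

Zero-point energy is the first term to bring in. The saddle point then carries a barrier of 5.2 kcal/mol in electronic energy with zero-point energy above the separated molecules at ωB97M-V/def2-TZVP//B3LYP-D3(BJ)/def2-SVP in the gas phase. Going from electronic energy to electronic energy with zero-point energy at B3LYP-D3(BJ)/def2-SVP in the gas phase moves the barrier, counted from the separated molecules, by 1.0 kcal/mol: the two values count as about the same.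

Enthalpy comes next, and the calculation has a barrier of 4.9 kcal/mol in enthalpy above the separated molecules at ωB97M-V/def2-TZVP//B3LYP-D3(BJ)/def2-SVP in the gas phase. Going from electronic energy to enthalpy at B3LYP-D3(BJ)/def2-SVP in the gas phase moves the barrier, counted from the separated molecules, by 0.7 kcal/mol: the two values count as about the same.

Third in line, the saddle point stands at a barrier of 17.0 kcal/mol in free energy (harmonic, 1 atm) above the separated molecules at ωB97M-V/def2-TZVP//B3LYP-D3(BJ)/def2-SVP in the gas phase. Going from electronic energy to free energy (harmonic, 1 atm) at B3LYP-D3(BJ)/def2-SVP in the gas phase raises the barrier, counted from the separated molecules, by 12.8 kcal/mol.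

Now the treatment of the low modes. Swapping it in, the computed value is a barrier of 18.3 kcal/mol in free energy (low modes after Grimme, 1 atm) above the separated molecules at ωB97M-V/def2-TZVP//B3LYP-D3(BJ)/def2-SVP in the gas phase. Going from electronic energy to free energy (low modes after Grimme, 1 atm) at B3LYP-D3(BJ)/def2-SVP in the gas phase raises the barrier, counted from the separated molecules, by 14.1 kcal/mol.

That leaves the standard state. The standard state of a free energy for dissolved molecules is a reference concentration at which every species is counted, in place of a reference pressure of a gas.

With that reference, the harmonic treatment comes to a barrier of 15.1 kcal/mol in free energy (harmonic, 1 M) above the separated molecules at ωB97M-V/def2-TZVP//B3LYP-D3(BJ)/def2-SVP in the gas phase. The treatment of the low modes comes to a barrier of 16.4 kcal/mol in free energy (low modes after Grimme, 1 M) above the separated molecules at ωB97M-V/def2-TZVP//B3LYP-D3(BJ)/def2-SVP in the gas phase.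

Where does the step lead?

The step has a reaction energy that comes to -91.5 kcal/mol in electronic energy between the minima at the two ends of the path at ωB97M-V/def2-TZVP//B3LYP-D3(BJ)/def2-SVP in the gas phase.

It also has a reaction energy that comes to -85.3 kcal/mol in electronic energy between the minima at the two ends of the path at B3LYP-D3(BJ)/def2-SVP in the gas phase.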